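`C1CCN([C@H:6]([CH2:5][CH:8]=[CH2:3])[CH:9]=[CH2:7])C1`

A: Start at C6 of the reactant. It carries the pyrrolidine nitrogen, one hydrogen, a vinyl group made of C9 and C7, and the methylene C5, and C5 in turn carries a second vinyl group made of C8 and C3.

B: So the nitrogen stands directly on a carbon of that six-carbon chain?

A: Yes, on C6. Here is the reaction as drawn: `C1CCN([C@H:6]([CH2:5][CH:8]=[CH2:3])[CH:9]=[CH2:7])C1>>C1CCN(/[CH:6]=[CH:9]\[CH2:7][CH2:3][CH:8]=[CH2:5])C1`.

B: Read the chain for me from one end to the other.

A: C7, C9, C6, C5, C8, C3. It has a double bond at each end and three single bonds between them, and the middle one, C5-C6, breaks.

B: Where does the new bond go?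

A: Between the two chain ends: C3-C7 forms. In the product, C7 and C3 are adjacent methylenes.

B: And the two double bonds?

A: Each moves one position along the chain. One now joins C6 and C9, the other C8 and C5.

B: What does that do to the carbon bearing the nitrogen?

A: C6 is a stereocentre in the reactant. In the product it is a carbon of a double bond, with one hydrogen, the nitrogen and C9 on it. As drawn, the nitrogen and C7 are cis across that double bond. The far end of the product is a vinyl group made of C8 and C5.

B: And the five-membered ring?

A: It is the same ring on both sides of the arrow, and none of its bonds change.

B: What shape do the reacting atoms take at the saddle point?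

A: There they form a ring of six atoms, a chair.

B: How high is the climb to that chair?

A: Energies are electronic, at B3LYP-D3(BJ)/def2-SVP; the barrier is counted from the minimum at the reactant end of the path; each number in a solvent rests on single points at the gas-phase geometries and is set against the gas phase; 0.5 kcal/mol or less counts as about the same. For this rearrangement the calculation finds a barrier of 26.5 kcal/mol in the gas phase.

B: In acetonitrile the conductor-like model lowers the barrier by 0.3 kcal/mol and SMD lowers it by 0.9 kcal/mol: the first counts as about the same as in the gas phase.

A: In toluene the conductor-like model lowers the barrier by 0.1 kcal/mol and SMD lowers it by 0.8 kcal/mol: the first counts as about the same as in the gas phase.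

B: Acetonitrile and toluene leave the barrier about where the other does, 0.2 kcal/mol apart, both in the conductor-like model.

A: By charge is meant the IAO charge.

B: The labelled atoms are the six chain carbons C3, C5, C6, C7, C8 and C9 as drawn: C3-C7 forms, C5-C6 breaks, C8-C5 rises to a double bond, C6-C9 rises to a double bond, C3-C8 drops to a single bond and C9-C7 drops to a single bond.

A: Signs aside, the labelled atoms bear about as much charge at the transition state as at the reactant end of the path.

A: Take 100 steps computed alike whose labelled atoms bear about as much charge, signs aside, at the transition state: acetonitrile in the conductor-like model lowers the barrier in 51 of them, leaves it about the same in 33 and raises it in 16; this step is among the 33 with about the same barrier; in SMD acetonitrile lowers this step's barrier. B3LYP-D3(BJ)/def2-SVP puts this step's gas-phase barrier too low: on the same geometries ωB97M-V/def2-TZVP gives 34.9 kcal/mol.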